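The bonds to be made and broken are read off the labelled atoms of `c1ccc([C:7]#[N+:4][CH2-:6])cc1.Fc1ccccc1[C:8]#[CH:9]>>Fc1ccccc1[C:8]1=[CH:9][C:7](c2ccccc2)=[N:4][CH2:6]1`. The step drawn here, read from left to right, is a 1,3-dipolar cycloaddition of a nitrile ylide to an alkyne. Two bonds form, C7-C9 and C6-C8, and no link between two atoms is lost outright; what the alkyne gives up is bond order, as C9-C8 drops to a double bond. The ylide `[CH2-:6][N+:4]#[C:7]c1ccccc1` has a three-atom core running from C7 through N4 to C6. C7 carries a phenyl ring and no hydrogen, and it is triply bonded to N4. N4 bears the formal positive charge. C6 is a methylene end with two hydrogens and the formal negative charge. The alkyne `[CH:9]#[C:8]c1ccccc1F` is terminal: C9 carries one hydrogen, and C8 carries an aryl ring, a phenyl ring with a fluorine on the ring carbon next to the point of attachment. Each end of the ylide is paired with one alkyne carbon in the drawing. The phenyl-bearing C7 joins C9, the carbon with the hydrogen, and the methylene carbon C6 joins C8, the carbon with the aryl ring. Both aromatic substituents stand outside the reacting atoms, and no bond within either of them changes. New in the product `Fc1ccccc1[C:8]1=[CH:9][C:7](c2ccccc2)=[N:4][CH2:6]1` is a five-membered ring of N4, C6, C8, C9 and C7, neutral as drawn, in which C7 now has a double bond to N4 and C6 is a ring methylene. On geometries from B3LYP-D3(BJ)/def2-SVP throughout: electronic energies in the gas phase, with barriers from the separated molecules. From B3LYP/def2-SVP to B3LYP-D3(BJ)/def2-SVP this step's barrier goes from 9.8 kcal/mol to 3.2 kcal/mol: by -6.6 kcal/mol. That move has a median of -6.4 kcal/mol in its class (50 steps computed alike) and runs from -11.5 kcal/mol to -5.5 kcal/mol in eight of ten: this step lies inside that span. In eight of ten or more of these steps the class's median, added to the barrier at B3LYP/def2-SVP, gave the barrier at B3LYP-D3(BJ)/def2-SVP to within 5.1 kcal/mol: on a next step of the class computed alike allow for that much. For this step the sum is 3.4 kcal/mol and the barrier at B3LYP-D3(BJ)/def2-SVP 3.2 kcal/mol: 0.2 kcal/mol apart, within the allowance; with nothing added the two barriers lie 6.6 kcal/mol apart; this step is one of the 50 steps counted.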